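Begin at the reactant end of the path, before any bond has started to change. You have two separate molecules in front of you, and this is the step as drawn: `O=[C:9]=[CH:5]C(F)(F)F.CC(C)(C)OC[CH:2]=[O:7]>>CC(C)(C)OC[C@@H:2]1[C@H:5](C(F)(F)F)[C:9](=O)[O:7]1`. As drawn, from left to right, this step is a [2+2] cycloaddition of a ketene with a carbonyl compound to a beta-lactone.

What is the first molecule? It is the ketene `O=[C:9]=[CH:5]C(F)(F)F`. C9 is its central carbon, and it carries a double bond to an unlabelled oxygen atom and a double bond to C5. What sits on C5? One hydrogen and the trifluoromethyl group, a carbon bearing three fluorine atoms.

And the second molecule? It is the aldehyde `CC(C)(C)OC[CH:2]=[O:7]`. C2 is the aldehyde carbon, double-bonded to O7, and it bears one hydrogen. Its remaining neighbour is a methylene carbon. That methylene carbon carries an ether oxygen, and the ether oxygen carries a tert-butyl group, a carbon with three methyl groups on it.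

Now look across the arrow to `CC(C)(C)OC[C@@H:2]1[C@H:5](C(F)(F)F)[C:9](=O)[O:7]1`. Which atoms have found new partners? C5 and C2 stand in separate molecules on the left and are bonded on the right: C5-C2 forms, a new carbon-carbon bond. C9 and O7 also stand in separate molecules on the left: C9-O7 forms, a new carbon-oxygen bond. That gives two new bonds.

Does anything break? No atom leaves, and every atom of both molecules stays in the product. The other two changes are changes of order: C5-C9 drops to a single bond, and C2-O7 drops to a single bond. The unlabelled oxygen stays double-bonded to C9.

What does the product look like? Count its ring: three carbons and one oxygen, four atoms in all. Walk round it by label: C2, C5, C9, O7, and back to C2. C2 keeps its hydrogen and the methylene carbon with the tert-butyl ether. C5 keeps its hydrogen and the trifluoromethyl group. The new C5-C2 bond joins these two carbons, and each of them is a stereocentre in the product as drawn.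

Counted from the complex of the two partners, the energies are electronic, at B3LYP-D3(BJ)/def2-SVP in the gas phase; how far a bond has come is measured by the share made of its change in Wiberg bond order from end to end of the path. The step has a barrier of 26.7 kcal/mol and a reaction energy of -26.3 kcal/mol. At the saddle point C5-C2 measures 2.27 Å (bond order 0.30) and C9-O7 measures 1.77 Å (bond order 0.45). There the two forming bonds have come 36% of their way on the mean; in its class, 342 steps computed alike, the median is 34% and eight of ten lie between 29% and 41%: this step lies inside that span. These steps split at their median reaction energy, -30.7 kcal/mol: the more downhill half has its saddle points at a median of 32%, the other half at 36%: 4 points apart, the more downhill half the less far along, but step by step the tie is weak (a correlation of +0.33 between reaction energy and progress; under +0.50): in this class the two halves do not part clearly; this step is of the less downhill half. Beside two other classes computed alike, from the most downhill on, each with its median reaction energy and the median of how far the bonds have come at its saddle points: 158 steps of the kind a 1,3-dipolar cycloaddition of an azimine to an alkyne: -51.5 kcal/mol, 30%; this step's own class, 342 steps: -30.7 kcal/mol, 34%; 152 steps of the kind a [1,5]-sigmatropic shift of a silyl group around a cyclopentadiene ring: +1.4 kcal/mol, 51%. Within 7 points of the median of this step's class: there lie eight of ten or more of its steps, and so much a next step of the class has to allow for.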